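The reaction as drawn is `Br[C:3]#[N+:6][O-:8].C/[CH:1]=[CH:5]\c1cccc(C(F)(F)F)c1>>C[C@@H:1]1[C:3](Br)=[N:6][O:8][C@@H:5]1c1cccc(C(F)(F)F)c1`. In the first reactant a bromine atom sits on C3, which is triply bonded to N6; N6 bears a formal positive charge and is joined to O8, which bears a formal negative charge. In the second reactant the double bond C1-C5 carries a methyl group on C1 and, on C5, a phenyl ring with a trifluoromethyl group in the meta position. The step drawn here, read from left to right, is a 1,3-dipolar cycloaddition of a nitrile oxide to an alkene. Two bonds form, C3-C1 and O8-C5, while C1-C5 drops to a single bond and C3-N6 to a double bond. The product is a five-membered ring of C1, C3, N6, O8 and C5, with the bromine atom still on C3.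

At the saddle point the reacting atoms form a ring of five atoms. That saddle point and the minima on both sides were optimised at B3LYP-D3(BJ)/def2-SVP in gas phase; the energies at B3LYP/def2-SVP and M06-2X/def2-TZVP are single points on those geometries. A barrier is always a barrier at some level, and two questions stand open for this one. How far does the number differ at the single-point level that shares the basis set of the geometry's own level? And how far at the level with another functional and another basis set?

The level is B3LYP-D3(BJ)/def2-SVP in the gas phase, the energies are given in electronic energy and a barrier is counted from the complex of the two partners, unless something else is named. Starting with the level that shares the basis set, with B3LYP-D3(BJ)/def2-SVP as the reference, B3LYP/def2-SVP//B3LYP-D3(BJ)/def2-SVP moves the barrier, counted from the complex of the two partners, by no more than 0.5 kcal/mol, in electronic energy in the gas phase: the two values count as about the same. Turning to the level with another functional and another basis set, with B3LYP-D3(BJ)/def2-SVP as the reference, M06-2X/def2-TZVP//B3LYP-D3(BJ)/def2-SVP gives a barrier, counted from the complex of the two partners, that is 5.9 kcal/mol higher, in electronic energy in the gas phase.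

For this one saddle point, level after level on the same structures (the saddle point and the minima on both sides, from B3LYP-D3(BJ)/def2-SVP), the barrier in electronic energy above the complex of the two partners in the gas phase reads 14.4 kcal/mol at B3LYP-D3(BJ)/def2-SVP, 14.9 kcal/mol at B3LYP/def2-SVP and 20.3 kcal/mol at M06-2X/def2-TZVP.

What of the energy of the whole step? The calculation gives a -40.7 kcal/mol reaction energy in electronic energy between the minima at the two ends of the path at B3LYP-D3(BJ)/def2-SVP in the gas phase. Next comes a -40.0 kcal/mol reaction energy in electronic energy between the minima at the two ends of the path at B3LYP/def2-SVP//B3LYP-D3(BJ)/def2-SVP in the gas phase, and then a -47.3 kcal/mol reaction energy in electronic energy between the minima at the two ends of the path at M06-2X/def2-TZVP//B3LYP-D3(BJ)/def2-SVP in the gas phase.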